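Begin with the ring of atoms in which the bonds change: at the saddle point of `CO[C:1](=[CH2:8])[O:3][CH2:4][C:2](C(F)(F)F)=[CH2:9]>>CO[C:1]([CH2:8][CH2:9][C:2](C(F)(F)F)=[CH2:4])=[O:3]`, the six reacting atoms C8, C1, O3, C4, C2 and C9 form a ring, and its shape is a boat. As drawn, from left to right, this step is a Claisen-type [3,3]-sigmatropic rearrangement of an allyl vinyl or allyl aryl ether, sulfide or amine. What do you have in front of you at the start? The reactant is `[CH2:8]=[C:1](OC)[O:3][CH2:4][C:2](=[CH2:9])C(F)(F)F`. In it, C1 carries a methoxy group, a double bond to the methylene carbon C8, and the oxygen O3. O3 links C1 to the methylene carbon C4, and C4 is joined to C2. C2 carries a trifluoromethyl group and a double bond to the methylene carbon C9. Which bonds change? C8-C9 forms between the two methylene ends, and O3-C4 breaks. C1-O3 rises to a double bond, and C4-C2 rises to a double bond. C8-C1 drops to a single bond, and C2-C9 drops to a single bond. What do you get? You get `[CH2:4]=[C:2]([CH2:9][CH2:8][C:1](=[O:3])OC)C(F)(F)F`, where C1 is the carbon of a methyl ester and C2 bears the terminal methylene carbon C4.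

The two barriers told here count from the reactant at its lowest located minimum; in this class one molecule passes through the saddle point; all at B3LYP-D3(BJ)/def2-SVP in the gas phase, the geometries and harmonic frequencies too. Zero-point energy is what a molecule's vibrations keep at absolute zero; a barrier takes in its change from starting point to saddle point. This step's barrier: 21.2 kcal/mol in electronic energy, 20.0 kcal/mol with zero-point energy; the correction is -1.2 kcal/mol. -1.4 kcal/mol is the median correction over 2,211 of the class's steps, and -1.8 kcal/mol to -0.9 kcal/mol holds four in five of them; the step told here lies inside that range. With only the electronic barrier of a further step in hand: take off 1.4 kcal/mol, keep 0.5 kcal/mol as margin; at least four of five counted steps lay inside. Applied here the rule yields 19.8 kcal/mol, the calculation 20.0 kcal/mol; that leaves 0.2 kcal/mol, which is inside the margin.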